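`CCO[c:5]1ccc(COc2ccc3c(c2)OC[C@H]3CC(=O)O)[cH:4][c:2]1-[n:7]1[c:6](C)cc[c:8]1[CH3:3]`
`CCn1n[c:14]([CH3:11])[c:16](-[c:13]2[c:10](Oc3ccc(S(=O)(=O)Nc4ncns4)cc3C#N)ccc[cH:12]2)[c:9]1C`

Start with the single bond that turns. You find it as N7-C2 in `CCO[c:5]1ccc(COc2ccc3c(c2)OC[C@H]3CC(=O)O)[cH:4][c:2]1-[n:7]1[c:6](C)cc[c:8]1[CH3:3]`, compound P, and as C16-C13 in `CCn1n[c:14]([CH3:11])[c:16](-[c:13]2[c:10](Oc3ccc(S(=O)(=O)Nc4ncns4)cc3C#N)ccc[cH:12]2)[c:9]1C`, compound Q. In each the step is a turn about the bond linking two aromatic rings, through the plane. Both drawings put a five-membered aromatic ring at one end of that bond and a benzene ring at the other. The origin of energies and coordinates is a neural network potential named OrbMol v2. The drawings part at the axis itself: in compound P the bond leaves the nitrogen N7 of a ring holding one nitrogen, and in compound Q it leaves the carbon C16 of a ring holding two bonded nitrogens, one of them bearing an ethyl group. The ether oxygen on the benzene ring differs as well, carrying an ethyl group in compound P and, in compound Q, a further benzene ring with a cyano group and a sulfonamide arm.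

What stands beside the turning bond of compound P? Around N7-C2 of compound P, C8 bears a methyl group, C6 bears a methyl group, C5 bears an ether oxygen and C4 bears a hydrogen. Going through the plane brings C8 of compound P past C4 and C6 past C5. How far do the rings turn on the way? In the starting form the angle between the two ring planes of compound P is about 70°, at the top of the barrier 3°, in the final form about 70°. Which atoms meet on the edge with the hydrogen? Find H3 on the methyl group at C8 and H4 on C4. Where C8 of compound P passes C4, H3···H4 closes to 1.81 Å at the top of the barrier.

Now you come to the energies. Counting starts at the first minimum, with gas-phase electronic energy. You face a climb of 27.4 kcal/mol to the saddle point for compound P. A single starting conformer stands behind each barrier. The end minus the start of compound P is 0.0 kcal/mol, too little to call one the lower. The potential approximates ωB97M-V in def2-TZVPD.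

Turn now to compound Q and put the same questions to it. What stands beside its axis? Next to the axis of compound Q, C14 bears a methyl group, C9 bears a methyl group, C10 bears an ether oxygen and C12 bears a hydrogen. In the flat form of compound Q C14 lines up with C12, and C9 with C10. How far do these rings turn? The angle between the two ring planes of compound Q goes from about 50° in the starting form to 1° at the top of the barrier and to about 55° in the final form. Which atoms meet here? Find H11 on the methyl group at C14 and H12 on C12. On the edge where C14 of compound Q faces C12, the closest contact at the top of the barrier is H11···H12 at 2.01 Å. What does this passage cost you? You find a saddle point 11.1 kcal/mol above the start for compound Q. End minus start of compound Q comes to 0.9 kcal/mol, and the two count as level.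

Now set the two climbs side by side. Compound Q passes over a barrier 16.3 kcal/mol lower than that of compound P. Look again at the far ends of the drawings: compound P carries a benzene ring fused to a five-membered ring with one oxygen, bearing a carboxylic acid arm, and compound Q ends in a five-membered ring holding sulfur on its sulfonamide nitrogen. These molecules differ in more than the groups next to the axis. Each figure above belongs to the turn about the bond you began with. Each molecule has one located transition state here, and others may exist.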